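Start at the reactant end of the path, before any bond has started to change, and take the whole step as drawn: `C[C:9]1=[C:1](C=O)[C@H:2]2CC[C@@H:7]1[C:8]2=[O:6]>>C[C:9]1=[CH:7]CC[CH:2]=[C:1]1C=O.[C-:8]#[O+:6]`. As drawn, from left to right, this step is a cheletropic loss of carbon monoxide from a cyclic ketone to a diene.

The left side is one molecule, the ketone `C[C:9]1=[C:1](C=O)[C@H:2]2CC[C@@H:7]1[C:8]2=[O:6]`, and a synthetic chemist reads it as a six-membered carbocycle with a one-carbon bridge across it. The ring runs from C9 to C1 to C2, on through two methylene groups to C7, and back to C9. The bridge is the carbonyl carbon C8, which holds O6 and is bonded to the ring atoms C2 and C7. Those two ring atoms are the bridgeheads, each with one hydrogen and one methylene neighbour. The one carbon-carbon double bond of the ketone lies between C1 and C9. C1 carries a formyl group and C9 carries a methyl group. So the two bridgeheads differ: C2 stands next to the carbon with the formyl group, and C7 stands next to the carbon with the methyl group.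

The right side holds two molecules, the diene `C[C:9]1=[CH:7]CC[CH:2]=[C:1]1C=O` and carbon monoxide `[C-:8]#[O+:6]`. What I look for on a drawing like this is what stays and what goes. C8 has to come out of the bicyclic skeleton, with O6 still on it. C2-C8 breaks, and C7-C8 breaks. The six-membered ring stays whole. C2-C1 rises to a double bond. C9-C7 rises to a double bond. C1-C9 drops to a single bond. The drawn double bond C8-O6 ends as the triple bond of carbon monoxide, with a formal minus charge on C8 and a formal plus charge on O6. Atoms that are apart in the ketone stay apart in the products, so this step makes no new connection between them. The formyl group stays on C1 and the methyl group stays on C9, and these two carbons are the inner atoms of the diene. C2 and C7 are its outer ends, and each keeps its hydrogen and its methylene neighbour. Both are drawn as stereocentres in the ketone; in the diene neither is one.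

A bond's progress is the share made of its change in Wiberg bond order from end to end of the path; the energies, electronic, in the gas phase, at B3LYP-D3(BJ)/def2-SVP, count from the minimum at the reactant end of the path. This step's barrier is 34.0 kcal/mol and its reaction energy +8.3 kcal/mol. The saddle point has C2-C8 at 2.01 Å (bond order 0.44) and C7-C8 at 2.23 Å (bond order 0.32). 59%: so far, on the mean, the two breaking bonds have come at the saddle point; over 333 steps of the class, computed alike, the median is 58%, and the middle eight tenths run from 56% to 60%: this step lies at the upper edge of that span, within a point of its end. Cut in two at their median reaction energy, +28.4 kcal/mol, these steps stand so: the less uphill half has its saddle points at a median of 57%, the other half at 58%: within a point of each other: in this class the two halves do not part; this step is of the less uphill half. Its class beside two others computed alike, in the order of their median reaction energies; each gives that median and the median of how far the bonds have come at the saddle points: a loss of carbon dioxide from a dioxazolone to an isocyanate (the Lossen type), 65 steps: -46.0 kcal/mol, 45%; a Claisen-type [3,3]-sigmatropic rearrangement of an allyl vinyl or allyl aryl ether, sulfide or amine, 2,117 steps: -16.3 kcal/mol, 44%; this step's class, 333 steps: +28.4 kcal/mol, 58%. A next step of this step's class has 2 points to allow for around the class's median: eight of ten or more of its steps keep within that.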